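`C#[C:8][C:1](=O)C/[CH:7]=[CH:9]\N`

The bonds change within a ring of four reacting atoms at the saddle point: C1, C7, C9 and C8. In the reactant `C#[C:8][C:1](=O)C/[CH:7]=[CH:9]\N` the carbonyl carbon C1 carries the alkynyl carbon C8, and one methylene group separates C1 from the alkene carbon C7, whose partner C9 bears the amino group.

What must happen to reach `C#[C:8][CH:9](N)[CH:7]1C[C:1]1=O`? C1-C7 forms, and with the methylene carbon in between this closes a three-membered ring that keeps the carbonyl group. C9-C8 forms, so the ethynyl group ends on the carbon that holds the amino group. C1-C8 breaks. C9-C7 drops to a single bond. The ethynyl group thus passes from C1 to C9 while C1 takes hold of C7.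

How high is the saddle point of such a step, and how does the answer depend on the level that is asked? A convention comes in here: barriers are counted from the minimum at the reactant end of the path; unless something else is named they are given in electronic energy, in the gas phase, at B3LYP-D3(BJ)/def2-SVP. The saddle point and the minima on both sides of it were optimised at this level, and every other level is a single point on those structures.

What does the geometry's own level say? The calculation finds a 76.5 kcal/mol barrier in electronic energy above the minimum at the reactant end of the path at B3LYP-D3(BJ)/def2-SVP in the gas phase. For the product end of the path it yields a reaction energy of 27.2 kcal/mol in electronic energy between the minima at the two ends of the path at B3LYP-D3(BJ)/def2-SVP in the gas phase.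

What comes out at the level whose name lacks the dispersion term, with the same basis set? The single points give a 76.5 kcal/mol barrier in electronic energy above the minimum at the reactant end of the path at B3LYP/def2-SVP//B3LYP-D3(BJ)/def2-SVP in the gas phase. As for the shift, set against B3LYP-D3(BJ)/def2-SVP, B3LYP/def2-SVP//B3LYP-D3(BJ)/def2-SVP moves the barrier, counted from the minimum at the reactant end of the path, by 0.0 kcal/mol, which counts as about the same, both in electronic energy in the gas phase. The two ends of the path are separated by a reaction energy of 26.9 kcal/mol in electronic energy between the minima at the two ends of the path at B3LYP/def2-SVP//B3LYP-D3(BJ)/def2-SVP in the gas phase.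

What does the third level give, which differs in both parts of its name? Here the step has a 79.1 kcal/mol barrier in electronic energy above the minimum at the reactant end of the path at ωB97M-V/def2-TZVP//B3LYP-D3(BJ)/def2-SVP in the gas phase. The product end stands at a reaction energy of 23.8 kcal/mol in electronic energy between the minima at the two ends of the path at ωB97M-V/def2-TZVP//B3LYP-D3(BJ)/def2-SVP in the gas phase. And the shift of the barrier? Set against B3LYP-D3(BJ)/def2-SVP, ωB97M-V/def2-TZVP//B3LYP-D3(BJ)/def2-SVP raises the barrier, counted from the minimum at the reactant end of the path, by 2.6 kcal/mol, both in electronic energy in the gas phase.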